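In `C/[N:9]=[N+:6](\C)[N-:4]c1cccc(F)c1.FC(F)(F)[C:8]#[CH:7]>>C[N:9]1[N:6](C)[N:4](c2cccc(F)c2)[C:8](C(F)(F)F)=[CH:7]1` the bonds to be made are N9-C7 and N4-C8, and no atom leaves either partner. As drawn, from left to right, this step is a 1,3-dipolar cycloaddition of an azimine to an alkyne.

The azimine, `C/[N:9]=[N+:6](\C)[N-:4]c1cccc(F)c1`, is an open chain of three nitrogens, with N9 doubly bonded to N6 and N6 singly bonded to N4. Its formal charges are plus on N6 and minus on N4. N9 and N6 each bear a methyl group. N4 bears a benzene ring with a fluorine meta to the point of attachment. The alkyne, `FC(F)(F)[C:8]#[CH:7]`, has C8 triply bonded to C7; C7 carries a hydrogen and C8 a trifluoromethyl group. The new bonds as drawn join the methyl-bearing N9 to the hydrogen-bearing C7, and the aryl-bearing N4 to the trifluoromethyl-bearing C8.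

The product, `C[N:9]1[N:6](C)[N:4](c2cccc(F)c2)[C:8](C(F)(F)F)=[CH:7]1`, is one uncharged molecule built on a ring of five atoms, three nitrogens and two carbons, in the sequence N9, N6, N4, C8, C7. N9-N6 drops to a single bond. C7-C8 drops to a double bond, the one multiple bond of the ring. Each ring nitrogen now has three single bonds, two within the ring and one to its substituent. The formal charges on N6 and N4 are gone from the drawing.

By reaction energy is meant the difference between the separate, relaxed molecules of the two sides; all energies are electronic energies in the gas phase; the two levels differ in how the energy is computed, not in the structures: the geometries are those of B3LYP-D3(BJ)/def2-SVP. From B3LYP-D3(BJ)/def2-SVP to B3LYP-D3(BJ)/def2-TZVP this step's reaction energy goes from -70.8 kcal/mol to -59.8 kcal/mol; the shift is +11.0 kcal/mol. Within the class, over 413 counted steps, the median shift is +9.5 kcal/mol and eight of ten fall between +7.8 kcal/mol and +11.4 kcal/mol; among those counted, this step lies inside that span. As to a further step of the class, the estimate of the reaction energy at B3LYP-D3(BJ)/def2-TZVP is the value at B3LYP-D3(BJ)/def2-SVP plus 9.5 kcal/mol, allowing 1.9 kcal/mol, that span's farthest reach from its median; the margin tells how well the one level can stand in for the other in this class, not how accurate either is. This step by the rule: -70.8 kcal/mol plus 9.5 kcal/mol comes to -61.3 kcal/mol; at B3LYP-D3(BJ)/def2-TZVP the calculation gives -59.8 kcal/mol; the difference, 1.5 kcal/mol, is inside the margin.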